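`O=c1o[cH:2][cH:3][cH:9][c:4]1Cl.Br[C:7]#[CH:8]>>O=C1O[C@H:2]2[CH:3]=[CH:9][C@:4]1(Cl)[CH:8]=[C:7]2Br`

`O=c1o[cH:2][cH:3][cH:9][c:4]1Cl.[CH:8]#[CH:7]>>O=C1O[C@@H:2]2[CH:3]=[CH:9][C@@:4]1(Cl)[CH:8]=[CH:7]2`

The two reactions shown share their class: either one, taken from left to right as drawn, is a Diels-Alder reaction of a 2-pyrone with an alkyne.

One swap separates the two drawings: C7 carries bromine in the bromo member and hydrogen in the hydrogen member. Left-hand side, both cases: a chlorinated pyrone, a six-membered ring with chlorine on C4 and with C2 bonded to the ring oxygen, plus an alkyne whose triple bond is C8-C7. Right-hand side, both cases: one bicyclic molecule. Two bonds form, C4-C8 and C2-C7, and they close a new six-membered all-carbon ring through C2, C3, C9, C4, C8 and C7. The ring oxygen and the carbonyl carbon now form a bridge between C2 and C4. No bond breaks. C4-C9 drops to a single bond, and so does C3-C2. C9-C3 rises to a double bond. C8-C7 is triple on the left and double on the right. Now the group. On the left, the bromine or hydrogen sits directly on C7, an alkyne carbon and one of the atoms whose bonds change. On the right it is on C7 again, now a ring carbon bonded to C2 and double-bonded to C8.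

The level B3LYP-D3(BJ)/def2-SVP and electronic energy are common to the four reaction energies; reactants and products keep their gas-phase structures, and the solvent model is applied to these in a single-point calculation; a difference of 1.0 kcal/mol or less is too close to call; above that, the lower reaction energy is the more negative or less positive one; a reaction energy is, for both members, the difference between the separate, relaxed molecules of the two sides, left-hand side subtracted from right-hand side.

The reaction energies in the gas phase are -40.8 kcal/mol (the bromo member) and -36.8 kcal/mol (the hydrogen member); the difference comes to 4.0 kcal/mol, and the lower value belongs to the bromo member.

The bromo member has a reaction energy of -39.9 kcal/mol in a conductor-like polarizable continuum model of toluene, the hydrogen member one of -35.6 kcal/mol; the difference comes to 4.3 kcal/mol, and the lower value belongs to the bromo member.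

The difference, the hydrogen member's reaction energy less the bromo member's, is itself a reaction energy: that of a formal exchange, the hydrogen member's reaction run forwards and the bromo member's run backwards.

The shifts from the gas phase to the conductor-like model of toluene are +0.9 kcal/mol (the bromo member) and +1.2 kcal/mol (the hydrogen member); the difference was +4.0 kcal/mol and becomes +4.3 kcal/mol: a change of 0.3 kcal/mol.

The count for this class covers 533 pairs built from 315 reactions: this change of medium shifts a reaction energy by 1.1 kcal/mol and the difference within a pair by 0.3 kcal/mol, median sizes; in eight pairs out of ten the difference changes by at most 0.5 kcal/mol; a lower member can be named in the gas phase in 414 pairs: in the conductor-like model of toluene the same member is lower in 395, the other in none, and the call is too close in 19; that count includes this pair.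

For a pair of the class that was not counted, estimate the difference in the conductor-like model of toluene by the one in the gas phase; eight times out of ten the two lie within 0.5 kcal/mol; the lower member stays the lower in 395 of 414 pairs that can be ranked; single reaction energies are shifted at least twice as much, 1.1 kcal/mol against 0.3 kcal/mol in the median; agreement between the two settings is counted; the accuracy of the continuum model is a separate matter.

This pair's own difference changes by 0.3 kcal/mol between the two settings, within the rule's 0.5 kcal/mol; in the gas phase as in the conductor-like model of toluene, the lower reaction energy belongs to the bromo member.

How often such an estimate holds was counted on some computed cases of the class; for further cases it may hold less often.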